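`N#Cc1ccc([C@@H:7]2[CH:6]=[CH:4][CH2:1][C:9](=O)[O:2]2)cc1`

I start with the bonds. C1-C9 breaks and C7-O2 breaks. That opens the six-membered lactone ring of `N#Cc1ccc([C@@H:7]2[CH:6]=[CH:4][CH2:1][C:9](=O)[O:2]2)cc1` at two places and releases C9 and O2 as carbon dioxide, `O=[C:9]=[O:2]`. What stays is the carbon chain C7, C6, C4, C1 on the cyanophenyl ring. In that chain C6-C7 rises to a double bond and C1-C4 rises to a double bond. Between them, C4-C6 drops to a single bond. O2-C9 rises to a double bond as well. The product is the diene `C=C/C=C\c1ccc(C#N)cc1`. I write the whole step once with its labels: `N#Cc1ccc([C@@H:7]2[CH:6]=[CH:4][CH2:1][C:9](=O)[O:2]2)cc1>>N#Cc1ccc(/[CH:7]=[CH:6]\[CH:4]=[CH2:1])cc1.O=[C:9]=[O:2]`.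

Now I need energies, and I fix the convention: unless something else is named, an energy here is an electronic energy at B3LYP-D3(BJ)/def2-SVP in the gas phase, and a barrier is counted from the reactant at its lowest located minimum. All geometries come from that level; every other level is a single point on them.

How high is the saddle point above the lactone? The optimisation level returns a barrier in electronic energy above the reactant at its lowest located minimum at B3LYP-D3(BJ)/def2-SVP in the gas phase that comes to 38.1 kcal/mol. And where do the two products end up? For the step as a whole I find a reaction energy of -1.5 kcal/mol in electronic energy between the separate, relaxed molecules of the two sides at B3LYP-D3(BJ)/def2-SVP in the gas phase.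

What does the same step cost at the other levels? I take them one by one. I begin with the level that has the Pople basis set, which yields a barrier in electronic energy above the reactant at its lowest located minimum at M06-2X/6-31G(d)//B3LYP-D3(BJ)/def2-SVP in the gas phase that comes to 48.3 kcal/mol. As for the difference, set against B3LYP-D3(BJ)/def2-SVP, M06-2X/6-31G(d)//B3LYP-D3(BJ)/def2-SVP raises the barrier, counted from the reactant at its lowest located minimum, by 10.1 kcal/mol, both in electronic energy in the gas phase. Its value for the products is a reaction energy of 5.1 kcal/mol in electronic energy between the separate, relaxed molecules of the two sides at M06-2X/6-31G(d)//B3LYP-D3(BJ)/def2-SVP in the gas phase.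

Next come the three levels with the triple-zeta basis set. I commit to this one next and obtain a barrier in electronic energy above the reactant at its lowest located minimum at PBE0-D3(BJ)/def2-TZVP//B3LYP-D3(BJ)/def2-SVP in the gas phase that comes to 41.5 kcal/mol. Here set against B3LYP-D3(BJ)/def2-SVP, PBE0-D3(BJ)/def2-TZVP//B3LYP-D3(BJ)/def2-SVP raises the barrier, counted from the reactant at its lowest located minimum, by 3.4 kcal/mol, both in electronic energy in the gas phase. The products come with a reaction energy of 0.3 kcal/mol in electronic energy between the separate, relaxed molecules of the two sides at PBE0-D3(BJ)/def2-TZVP//B3LYP-D3(BJ)/def2-SVP in the gas phase.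

Then the two range-separated levels. One of them has a barrier in electronic energy above the reactant at its lowest located minimum at ωB97X-D/def2-TZVP//B3LYP-D3(BJ)/def2-SVP in the gas phase that comes to 44.0 kcal/mol. For this one, set against B3LYP-D3(BJ)/def2-SVP, ωB97X-D/def2-TZVP//B3LYP-D3(BJ)/def2-SVP raises the barrier, counted from the reactant at its lowest located minimum, by 5.9 kcal/mol, both in electronic energy in the gas phase. Across the step it has a reaction energy of -3.2 kcal/mol in electronic energy between the separate, relaxed molecules of the two sides at ωB97X-D/def2-TZVP//B3LYP-D3(BJ)/def2-SVP in the gas phase.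

One level remains, and the single point there leaves a barrier in electronic energy above the reactant at its lowest located minimum at ωB97M-V/def2-TZVP//B3LYP-D3(BJ)/def2-SVP in the gas phase that comes to 46.1 kcal/mol. Against the starting level, set against B3LYP-D3(BJ)/def2-SVP, ωB97M-V/def2-TZVP//B3LYP-D3(BJ)/def2-SVP raises the barrier, counted from the reactant at its lowest located minimum, by 7.9 kcal/mol, both in electronic energy in the gas phase. For lactone against diene plus carbon dioxide I note a reaction energy of 0.1 kcal/mol in electronic energy between the separate, relaxed molecules of the two sides at ωB97M-V/def2-TZVP//B3LYP-D3(BJ)/def2-SVP in the gas phase.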